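Start with what sits around the reacting atoms in `C[C@H]1C[NH:9][C@H:6]1[C:7]#N`. The ring has four members. C6 is a ring carbon that carries one hydrogen and the cyano group, whose carbon is C7. On one side of C6 stands the ring nitrogen N9, which bears a hydrogen; on the other side stands the ring carbon with the methyl group. N9 is tied to a methylene carbon that completes the ring.

The product is `C[C@H]1C[NH+:9]([C:7]#N)[CH-:6]1`. The cyano group has left C6 and now hangs on N9. Two bonds change in the whole step: C6-C7 breaks and N9-C7 forms. N9 and C6 are direct neighbours and stay bonded throughout, so the cyano carbon slides from one atom to the next one along. At the saddle point the reacting atoms N9, C6 and C7 form a ring of three atoms. As drawn, the product has a formal positive charge on N9, which now has four bonds, and a formal negative charge on C6, which keeps its hydrogen and its two ring bonds.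

For somebody who reads such a result with a flask in mind, the questions are plain. How high is the climb to that saddle point? How does the number move when the same structures are handed to another level? What does the step cost from end to end?

One convention comes ahead of any energy: the level is B3LYP-D3(BJ)/def2-SVP in the gas phase and the energies are given in electronic energy, unless something else is named; a barrier is counted from the minimum at the reactant end of the path.

For the climb, the calculation finds that, keeping the structures of the saddle point and of the minima on both sides as B3LYP-D3(BJ)/def2-SVP gave them, the barrier in electronic energy above the minimum at the reactant end of the path in the gas phase is 88.1 kcal/mol at B3LYP-D3(BJ)/def2-SVP, 89.2 kcal/mol at M06-2X/def2-TZVP and 89.7 kcal/mol at ωB97M-V/def2-TZVP.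

Next comes the cost from end to end. For the geometry's own level the calculation gives a reaction energy in electronic energy between the minima at the two ends of the path at B3LYP-D3(BJ)/def2-SVP in the gas phase that comes to 79.4 kcal/mol. The next level in line gives a reaction energy in electronic energy between the minima at the two ends of the path at M06-2X/def2-TZVP//B3LYP-D3(BJ)/def2-SVP in the gas phase that comes to 78.0 kcal/mol. The third level gives a reaction energy in electronic energy between the minima at the two ends of the path at ωB97M-V/def2-TZVP//B3LYP-D3(BJ)/def2-SVP in the gas phase that comes to 78.2 kcal/mol.

What remains is the shift of the climb against the geometry's own level, in the same order of levels. The calculation finds that, in electronic energy in the gas phase, the change from B3LYP-D3(BJ)/def2-SVP to M06-2X/def2-TZVP//B3LYP-D3(BJ)/def2-SVP raises the barrier, counted from the minimum at the reactant end of the path, by 1.1 kcal/mol. For the third level it finds that, in electronic energy in the gas phase, the change from B3LYP-D3(BJ)/def2-SVP to ωB97M-V/def2-TZVP//B3LYP-D3(BJ)/def2-SVP raises the barrier, counted from the minimum at the reactant end of the path, by 1.6 kcal/mol.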